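Notes to self, reading the groups off the drawing: `COC(=O)C[C:5]#[N+:7][S-:8].COC(=O)[C:9]#[C:3]C(F)(F)F>>COC(=O)C[c:5]1[n:7][s:8][c:9](C(=O)OC)[c:3]1C(F)(F)F`.

The step drawn here, read from left to right, is a 1,3-dipolar cycloaddition of a nitrile sulfide to an alkyne.

On the left, C5 is the carbon end of the nitrile sulfide. It is triple-bonded to N7 and carries a methylene, and that methylene carries a methyl ester. N7 has the formal plus charge. S8 is the terminal atom, bonded to N7 alone, and has the formal minus charge. In the second molecule, C9 and C3 are joined by a triple bond, with no hydrogen on either carbon. The two ends differ: C9 bears a methyl ester directly and C3 bears a trifluoromethyl group.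

The right side is one neutral molecule, built on a five-membered ring of one nitrogen, one sulfur and three carbons. On that ring, C9 bears the methyl ester, C3 the trifluoromethyl group, and C5 the methylene with its ester. Two bonds form. C5-C3 joins the nitrile carbon to the carbon bearing the trifluoromethyl group, and S8-C9 joins the sulfur to the carbon bearing the ester. No bond between labelled atoms is gone outright. C5-N7, drawn triple on the left, is a ring bond on the right, and C3-C9, drawn triple in the alkyne, is a ring bond as well. The formal charges on N7 and S8 are absent from the product.

Each reaction energy is taken between the separate, relaxed molecules of the two sides; both levels are run on one set of geometries, from B3LYP-D3(BJ)/def2-SVP; electronic energies in the gas phase are used throughout.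

From B3LYP-D3(BJ)/def2-SVP to ωB97M-V/def2-TZVP this step's reaction energy goes from -91.8 kcal/mol to -96.6 kcal/mol, a shift of -4.8 kcal/mol.

Over 396 counted steps of this class, shifts run from -8.3 kcal/mol to -4.7 kcal/mol in eight cases of ten, with a median of -6.5 kcal/mol; this step is among those counted and lies inside that span.

As to a further step of the class, the estimate of the reaction energy at ωB97M-V/def2-TZVP is the value at B3LYP-D3(BJ)/def2-SVP less 6.5 kcal/mol; the margin is 1.8 kcal/mol, as far as that span reaches from the median; the margin is on the shift between the two levels alone, not on how accurate either level is.

Worked on this step, -91.8 kcal/mol less 6.5 kcal/mol makes -98.3 kcal/mol, against -96.6 kcal/mol at ωB97M-V/def2-TZVP; 1.7 kcal/mol apart, inside the margin.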